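`COC(=O)[C:9]1=[C:8](c2ccccc2)[CH2:5][C:6](=[O:1])[CH2:7]1`

Look at one position only: on C9, swap the methoxycarbonyl group for a trifluoromethyl group, and leave everything else as it is. Here is the methoxycarbonyl member as drawn, with its labels: `COC(=O)[C:9]1=[C:8](c2ccccc2)[CH2:5][C:6](=[O:1])[CH2:7]1>>COC(=O)[C:9]([C:8](c1ccccc1)=[CH2:5])=[CH2:7].[C-:6]#[O+:1]`. And here is the trifluoromethyl member: `FC(F)(F)[C:9]1=[C:8](c2ccccc2)[CH2:5][C:6](=[O:1])[CH2:7]1>>[O+:1]#[C-:6].FC(F)(F)[C:9]([C:8](c1ccccc1)=[CH2:5])=[CH2:7]`.

What must happen? Read it off the drawing with me. The ring holds five atoms. C5-C6 and C7-C6 break in the same step, and C6 leaves with O1 as carbon monoxide. C5-C8 rises to a double bond, C9-C7 rises to a double bond, C6-O1 rises to a triple bond, and C8-C9 drops to a single bond. The ring is gone, and you are left with an open chain carrying two methylene ends, C5 and C7.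

Where does the change sit, then? C9 loses no neighbour and gains none. It is bonded to C7, and C7 is one of the two atoms that lose a bond to C6. You have a group next to a reacting atom, not on one.

That leaves you some open questions. Does the swap move the barrier, and in which direction? Does it touch the breaking bond at C7 in a way that it does not touch the one at C5? Does it change where the step ends?

Begin with the barrier. Energies are given in electronic energy at ωB97M-V/def2-TZVP//B3LYP-D3(BJ)/def2-SVP in the gas phase, unless something else is named, and a barrier is counted from the reactant at its lowest located minimum. Put the two members side by side: from the trifluoromethyl member to the methoxycarbonyl member the barrier in electronic energy above the reactant at its lowest located minimum at ωB97M-V/def2-TZVP//B3LYP-D3(BJ)/def2-SVP in the gas phase goes down by 1.7 kcal/mol, from 56.7 kcal/mol to 55.0 kcal/mol.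

Now go to the two transition states. Charges are IAO charges and bond orders are Wiberg bond orders in the IAO basis, at B3LYP-D3(BJ)/def2-SVP. Which bond do you ask about first? Start with C7-C6, as C7 is the atom bonded to C9. Then take C5-C6, where C5 is bonded to C8, the carbon that carries the phenyl group in both members. How far has each bond come, and what charges sit on the three carbons involved? The two members are about the same in the share of its change in bond order that C5-C6 has made, the share of its change in bond order that C7-C6 has made, the charge on C5, the charge on C7 and the charge on C6, all at the transition state.

How evenly do the two bonds go in the trifluoromethyl member? C5-C6 and C7-C6 are about equally far along at the transition state of the trifluoromethyl member. And where does the saddle point lie along the path? The transition state is central in both members.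

Where does the step end, once carbon monoxide has left? The reaction energy in electronic energy between the separate, relaxed molecules of the two sides at ωB97M-V/def2-TZVP//B3LYP-D3(BJ)/def2-SVP in the gas phase for the trifluoromethyl member, 25.9 kcal/mol, and that for the methoxycarbonyl member, 25.4 kcal/mol, are about the same.

Finally, turn back to the barriers and set this pair beside the first one: the barrier in electronic energy above the reactant at its lowest located minimum at B3LYP-D3(BJ)/def2-SVP in the gas phase for the trifluoromethyl member, 55.6 kcal/mol, is higher than that for the methoxycarbonyl member, 54.4 kcal/mol.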